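The bonds to be made and broken here, read from `C/[N:9]=[C:6](\c1cccc(Cl)c1)[O:5][c:4]1ccccc1>>C[N:9]([C:6](c1cccc(Cl)c1)=[O:5])[c:4]1ccccc1`, are C4-N9, which forms, and C4-O5, which breaks. As drawn, from left to right, this step is a Chapman rearrangement.

The reactant is an aryl imidate. Its central carbon, C6, carries three substituents: O5 by a single bond, N9 by a double bond, and a phenyl ring with a chlorine atom at a meta position. One ring carbon lies between the carbon bound to C6 and the carbon that bears the chlorine. O5 links C6 to C4, a ring carbon of an unsubstituted phenyl group. N9 is bound to C6 and to a methyl group.

The product is a tertiary amide. In it N9 holds three carbon substituents: the methyl group, C6 and C4. C6 keeps the chlorinated ring and is now the carbonyl carbon, with O5 as its carbonyl oxygen.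

Read across the arrow, the phenyl group moves from O5 to N9, and C4 is the atom at which it changes partner. The chain O5, C6, N9 stays connected on both sides of the arrow, with its two bonds exchanging their drawn orders: O5-C6 rises to a double bond, and C6-N9 drops to a single bond. Four bonds therefore change, two of them in order alone.

The groups at the reacting atoms are few. C4 has two ring carbons as neighbours, and the ortho positions of that ring carry hydrogen. The methyl group stands on N9 in reactant and product alike. The chlorinated ring stands on C6 in both structures, with its chlorine away from the reacting atoms by the ring positions just counted. Reactant and product are isomers, both drawn neutral, with the same atoms in a new connection.

Energies are electronic, at B3LYP-D3(BJ)/def2-SVP in the gas phase, counted from the minimum at the reactant end of the path; how far a bond has come means the share made of its change in Wiberg bond order between the path's two ends. The barrier comes to 39.8 kcal/mol, the reaction energy to -17.7 kcal/mol. The saddle point in numbers: C4-N9 1.83 Å (bond order 0.51) and C4-O5 1.70 Å (bond order 0.57). On the mean the two forming and breaking bonds have come 46% of their way at the saddle point; the 111 steps of its class computed alike show a median of 46%, eight of ten between 45% and 47%: this step lies at that median. Up to a reaction energy of -18.7 kcal/mol, their median, these steps make up the more downhill half, with saddle points at a median of 46%; the other half at 46%: within a point of each other: in this class the two halves do not part; this step is of the less downhill half. Over 116 classes computed alike the classes' saddle points lie at a median of 27% in the most downhill third of the classes, by their median reaction energies (-107.7 kcal/mol to -31.9 kcal/mol), of 40% in the middle third and of 51% in the third at the uphill end (-6.0 kcal/mol to +37.8 kcal/mol); this step's class, at -18.7 kcal/mol, stands in the middle third; for related steps textbooks know this direction, the more downhill the earlier the saddle point, as the Hammond postulate. Eight of ten or more of the steps of this step's class keep within one point of its median; allow for as much on a next step of the class.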